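Notes on the fork. Start with the drawing. In `O=C[C:4](Cl)=[CH2:6]`, C4 is one end of the carbon-carbon double bond and carries both the chlorine and the formyl group, while C6, the other end, is a bare methylene. The partner `[CH:3]#[N+:9][O-:5]` is a three-atom chain: C3 at one end with a single hydrogen, N9 in the middle with the positive charge, O5 at the other end with the negative charge. Nothing else sits on C3, so all the substitution in this pair is on C4.

Each end of the chain has to bond to one end of the double bond, and there are two ways to pair them. On the substituted carbon at oxygen path, O5 goes to C4 and C3 goes to C6: `[CH:3]#[N+:9][O-:5].O=C[C:4](Cl)=[CH2:6]>>O=C[C@@:4]1(Cl)[O:5][N:9]=[CH:3][CH2:6]1`. The new bonds are C3-C6 and O5-C4, and the product is `O=C[C@]1(Cl)CC=NO1`. On the substituted carbon at carbon path the pairing is crossed: `[CH:3]#[N+:9][O-:5].O=C[C:4](Cl)=[CH2:6]>>O=C[C@:4]1(Cl)[CH:3]=[N:9][O:5][CH2:6]1`. Here the new bonds are C3-C4 and O5-C6, and the product is `O=C[C@:4]1(Cl)[CH:3]=[N:9][O:5][CH2:6]1`. Either way two bonds form, C4-C6 drops to a single bond, C3-N9 drops from a triple to a double bond, and a ring of five atoms closes from C3, N9, O5, C4 and C6. The products differ in the ring neighbours of C4: O5 and C6 on the oxygen path, C3 and C6 on the carbon path.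

The forecaster reasoned that the formyl group would pull electron density toward itself. It reasoned that C3 should then attach at C6, leaving O5 to reach C4. The forecaster argued that a bond from C3 to C4 would carry a penalty on a carbon already holding two substituents, and that chlorine would help a forming bond to oxygen on C4 through its lone pairs. The forecaster expected that the substituted carbon at oxygen path would have the lower barrier. The forecaster reasoned that the small size of the dipole carbon would limit the gap.

Unless something else is named, an energy here is an electronic energy at ωB97M-V/def2-TZVP on geometries from B3LYP-D3(BJ)/def2-SVP in the gas phase, and a barrier is counted from the separated molecules. On the order of the two barriers, the blind forecast that the substituted carbon at oxygen path would have the lower barrier holds: the barrier in electronic energy above the separated molecules at ωB97M-V/def2-TZVP//B3LYP-D3(BJ)/def2-SVP in the gas phase on the substituted carbon at oxygen path, 11.6 kcal/mol, is lower than that on the substituted carbon at carbon path, 15.1 kcal/mol. The blind forecast of 2.0 kcal/mol for the gap by which the substituted carbon at oxygen path would lie below the other, both barriers taken in electronic energy above the separated molecules at ωB97M-V/def2-TZVP//B3LYP-D3(BJ)/def2-SVP in the gas phase, came out 1.5 kcal/mol too small, which counts as a hit. The substituted carbon at oxygen path is favoured over the substituted carbon at carbon path, of the paths computed, and the barrier in electronic energy above the separated molecules at ωB97M-V/def2-TZVP//B3LYP-D3(BJ)/def2-SVP in the gas phase of the substituted carbon at carbon path lies 3.5 kcal/mol above that of the substituted carbon at oxygen path.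

Now the two transition states, where the reacting atoms form a ring of five atoms on each path. For what follows, charges are IAO charges and bond orders are Wiberg bond orders in the IAO basis, at B3LYP-D3(BJ)/def2-SVP. The transition state is early in both paths. How far have the forming bonds come? The mean share of their change in bond order that the two forming bonds have made at the transition state of the substituted carbon at oxygen path, 24%, is smaller than that at the transition state of the substituted carbon at carbon path, 30%. How evenly do they move? The synchronicity at the transition state of the substituted carbon at oxygen path, 0.58, is smaller than that at the transition state of the substituted carbon at carbon path, 0.95. Bond by bond, C3-C6 is further along than O5-C4 at the transition state of the substituted carbon at oxygen path, while at the transition state of the substituted carbon at carbon path, O5-C6 and C3-C4 are about equally far along.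

Charges next. At the two ends of `[CH:3]#[N+:9][O-:5]`, the two paths are about the same in the charge on C3 and the charge on O5, all at the transition state. The carbons of `[CH2:6]=[C:4](Cl)C=O` carry -0.27 e on C6 at the transition state of the substituted carbon at oxygen path and -0.05 e on C4. Those two carbons carry -0.08 e on C4 at the transition state of the substituted carbon at carbon path and -0.21 e on C6.

Now the products. The reaction energy in electronic energy between the separate, relaxed molecules of the two sides at ωB97M-V/def2-TZVP//B3LYP-D3(BJ)/def2-SVP in the gas phase on the substituted carbon at carbon path, -44.2 kcal/mol, is higher than that on the substituted carbon at oxygen path, -49.8 kcal/mol. For a second view of the barriers, the barrier in electronic energy above the separated molecules at B3LYP-D3(BJ)/def2-SVP in the gas phase on the substituted carbon at oxygen path, 5.9 kcal/mol, is lower than that on the substituted carbon at carbon path, 11.4 kcal/mol.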